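`CC(C)(C)c1ccc[c:6]([O:5][C:8](C)=[S:7])c1>>CC(C)(C)c1ccc[c:6]([S:7][C:8](C)=[O:5])c1`

`C[C:8](=[S:7])[O:5][c:6]1cccc(C(=O)C(F)(F)F)c1>>C[C:8]([S:7][c:6]1cccc(C(=O)C(F)(F)F)c1)=[O:5]`

The two reactions drawn here belong to one class: read from left to right, each is a 1,3 shift of an aryl group from oxygen to sulfur in O-aryl thiono compounds.

In both reactions the reacting framework is the same: the ring carbon C6 carries O5, O5 is bound to C8, and C8 carries a methyl group and a double bond to S7. Each reactant is thus an aryl ester of thioacetic acid, with the ring attached through oxygen and the sulfur present in a thiocarbonyl group. The labels C6, O5, C8 and S7 mean the same atoms in the tert-butyl member and the trifluoroacetyl member. In each, C6-S7 forms and C6-O5 breaks, so the aryl group shifts from O5 to S7. In the same step, O5-C8 rises to a double bond and C8-S7 drops to a single bond. C8 keeps its methyl group, and each reaction is an isomerisation. The one change between the two members lies in a ring substituent. The tert-butyl member carries a tert-butyl group, a quaternary carbon with three methyl groups. The trifluoroacetyl member carries a trifluoroacetyl group, a carbonyl carbon bound to the ring and to a trifluoromethyl group. In both, this substituent stands meta to C6: one ring carbon separates its point of attachment from C6, so it sits on no reacting atom and next to none. Each product is a thioester, with the ring on S7 and a carbonyl group made of C8 and O5.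

The kind of energy and the level stay the same throughout: electronic energy, at B3LYP-D3(BJ)/def2-SVP; no structure is optimised anew in the solvent model: the geometries are the gas-phase ones; no lower barrier is named where the two lie within 1.0 kcal/mol; the two barriers have the same kind of zero: the reactant at its lowest located minimum. In the gas phase, the tert-butyl member has a barrier of 42.2 kcal/mol and the trifluoroacetyl member one of 40.8 kcal/mol; the trifluoroacetyl member's is the lower by 1.4 kcal/mol. The barriers in a conductor-like polarizable continuum model of acetonitrile are 42.3 kcal/mol for the tert-butyl member and 40.6 kcal/mol for the trifluoroacetyl member; between the two lies a gap of 1.7 kcal/mol, the trifluoroacetyl member being the lower. The barriers move by +0.1 kcal/mol for the tert-butyl member and by -0.2 kcal/mol for the trifluoroacetyl member between the gas phase and the conductor-like model of acetonitrile; the trifluoroacetyl member's barrier less the tert-butyl member's makes a gap of -1.4 kcal/mol before the change and of -1.7 kcal/mol after, a move of 0.3 kcal/mol. Over 160 counted pairs, made of 145 reactions of this class, barriers move by 0.3 kcal/mol in the median, gaps by 0.2 kcal/mol, each taken without its sign; in eight of ten pairs the gap moves by 0.6 kcal/mol at most; taken over the 41 pairs whose gap is called in the gas phase: the same order in the conductor-like model of acetonitrile in 31, the other order in none, too close to call in 10; this pair is among those counted. Where a further pair of the class comes in, the gap in the gas phase stands for the gap in the conductor-like model of acetonitrile, give or take 0.6 kcal/mol in eight cases of ten; a single barrier moves further, though by less than twice as much: 0.3 kcal/mol in the median against 0.2 kcal/mol; these numbers are on the change of medium alone, not on how true the continuum model is. The gap of this pair moves by 0.3 kcal/mol, which lies within the 0.6 kcal/mol that covers eight cases of ten; the trifluoroacetyl member has the lower barrier in the gas phase and in the conductor-like model of acetonitrile alike: the order holds.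

How often such an estimate holds was counted on some computed cases of the class; for further cases it may hold less often.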